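`[H]/N=[CH:7]\[C:5](N)=[C:2](\C)[NH:8]C`

The bonds to be made and broken lie among N8, C7, C5 and C2 in `[H]/N=[CH:7]\[C:5](N)=[C:2](\C)[NH:8]C>>[H]/N=[CH:7]\[NH:8]C.C[C:2]#[C:5]N`. The class of this step gathers steps that start from one molecule, drawn from a public data set and recomputed at one level, in each of which, as here, a carbon-nitrogen bond forms, a carbon-carbon bond breaks, a carbon-nitrogen bond breaks and a carbon-carbon double bond becomes a triple bond. The class takes in which changing bonds share an atom and leaves out all else in a structure; in size the members go up to 10 non-hydrogen atoms.

What is the starting molecule? It is one open chain built around a carbon-carbon double bond between C5 and C2. C5 bears an amino group and C7. C7 carries one hydrogen and a double bond to an imine nitrogen, which bears a hydrogen of its own. C2 bears a methyl group and N8, and N8 carries one hydrogen and a methyl group.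

Which bonds change? N8 starts on C2 and ends on C7: N8-C7 forms and N8-C2 breaks. C5-C7 breaks as well, and C5-C2 rises to a triple bond.

Which atoms make up the saddle point's ring? The reacting atoms N8, C7, C5 and C2 form a ring of four atoms there.

What comes out? Two molecules leave the step. In one, the new bond is N8-C7: C7 now bears N8 in place of C5, beside its imine nitrogen, and N8 bears C7, a hydrogen and a methyl group. In the other, the new feature is the triple bond, with the amino group on C5 at one end and the methyl group on C2 at the other.

In this class one molecule passes through the saddle point; level, geometries and harmonic frequencies: B3LYP-D3(BJ)/def2-SVP, gas phase; both barriers count from the minimum at the reactant end of the path. The energy that vibrations keep at absolute zero, the zero-point energy, differs between starting point and saddle point: that difference is added to the electronic barrier. -2.4 kcal/mol: that is the correction of this step, whose barrier is 81.6 kcal/mol in electronic energy and 79.2 kcal/mol with zero-point energy. 50 steps of the class are counted: their median correction is -2.8 kcal/mol, and four of five run from -3.8 kcal/mol to -2.2 kcal/mol; this step's correction lies inside that range. The rule to carry over: electronic barrier less 2.8 kcal/mol gives the barrier with zero-point energy, within 1.0 kcal/mol for at least four in five counted steps. Tried on this step: 81.6 kcal/mol with 2.8 kcal/mol taken off comes to 78.8 kcal/mol; the calculation gives 79.2 kcal/mol: 0.4 kcal/mol off, inside the margin.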